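In `Cl[C:8]#[N+:5][N-:6]c1ccccc1.C[C:1]#[C:7]CO>>C[c:1]1[n:6](-c2ccccc2)[n:5][c:8](Cl)[c:7]1CO` two bonds have to be made, C8-C7 and N6-C1. Nothing in the drawing has to come right off: C7-C1 starts as the triple bond of the alkyne, C8-N5 starts as the triple bond of the other partner, and both stay on as bonds of the new ring. The partner `Cl[C:8]#[N+:5][N-:6]c1ccccc1` brings C8, which carries chlorine, then N5 with a formal plus charge, then N6 with a formal minus charge and a phenyl ring. The alkyne `C[C:1]#[C:7]CO` brings C1, which carries a methyl group, and C7, which carries a hydroxymethyl group. C8 joins C7, N6 joins C1, and C7, C1, N6, N5 and C8 close up into a ring of five atoms. The reacting atoms already form that ring of five at the transition state.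

Four alkynes go through this reaction with that same partner. The other three are `C[C:1]#[C:7]SC` with a methylthio group, `C[C:1]#[C:7]OC` with a methoxy group and `C[C:1]#[C:7]C(F)(F)F` with a trifluoromethyl group. The methyl group stays on C1 throughout, the chlorine stays on C8 and the phenyl ring stays on N6. Only the group on C7 changes, and it sits directly on a reacting carbon, the one that takes the new C8-C7 bond. In the product it stands on the ring carbon flanked by C8 and C1.

Sorted by the atom that ties the group to C7, the four fall into three lots: carbon in the hydroxymethyl and trifluoromethyl groups, sulfur in the methylthio group, oxygen in the methoxy group. The methylthio and methoxy groups also share a shape as drawn, a single atom with a methyl group on it. The hydroxymethyl and trifluoromethyl groups differ in what hangs on their carbon, one oxygen in the first case and three fluorines in the second.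

Anyone choosing among these alkynes has a few plain questions. How high is the climb for each one? Which other quantity changes from member to member along with it? How far have the new bonds come at the top of the climb, and are they being made at the same pace?

Start with the climb. Unless something else is named, an energy here is an electronic energy at ωB97M-V/def2-TZVP on geometries from B3LYP-D3(BJ)/def2-SVP in the gas phase, and a barrier is counted from the complex of the two partners. Side by side, the barrier in electronic energy above the complex of the two partners at ωB97M-V/def2-TZVP//B3LYP-D3(BJ)/def2-SVP in the gas phase for the hydroxymethyl member, 10.1 kcal/mol, and that for the methylthio member, 10.8 kcal/mol, are about the same. The trifluoromethyl alkyne goes beside the methoxy alkyne: the barrier in electronic energy above the complex of the two partners at ωB97M-V/def2-TZVP//B3LYP-D3(BJ)/def2-SVP in the gas phase for the trifluoromethyl member, 8.3 kcal/mol, is lower than that for the methoxy member, 11.7 kcal/mol. Over all four, the calculation finds a range of 3.4 kcal/mol between the lowest and the highest value of the barrier in electronic energy above the complex of the two partners at ωB97M-V/def2-TZVP//B3LYP-D3(BJ)/def2-SVP in the gas phase in the series.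

Now the reaction energies. In rising order of the reaction energy in electronic energy between the minima at the two ends of the path at ωB97M-V/def2-TZVP//B3LYP-D3(BJ)/def2-SVP in the gas phase: the methoxy member, -113.4 kcal/mol, and the trifluoromethyl member, -113.0 kcal/mol, about the same; the hydroxymethyl member, -110.9 kcal/mol, and the methylthio member, -109.9 kcal/mol, about the same.

Does the reaction energy go along with the barrier here?

Among the four members, in two of the three pairs that differ in both, the lower barrier in electronic energy above the complex of the two partners at ωB97M-V/def2-TZVP//B3LYP-D3(BJ)/def2-SVP in the gas phase goes with the lower reaction energy between the minima at the two ends of the path, in the other one with the higher: the two do not go one way together; in one further pair the barrier differs though the reaction energy does not.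

Next comes the geometry at the transition state. How far apart are C8 and C7 at that point? In rising order of the length of C8-C7 at the transition state: the methoxy member, 2.32 Å; the hydroxymethyl member, 2.36 Å, and the methylthio member, 2.37 Å, and the trifluoromethyl member, 2.37 Å, about the same. And what about N6-C1, the bond from the phenyl-bearing nitrogen to the methyl-bearing carbon? The optimised structures show an N6-C1 distance of 2.60 Å at the transition state of the hydroxymethyl member, an N6-C1 distance of 2.56 Å at the transition state of the methylthio member and an N6-C1 distance of 2.59 Å at the transition state of the trifluoromethyl member. The methoxy case comes with an N6-C1 distance of 2.73 Å at the transition state of the methoxy member.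

Distances are one way to look at this. The other is to ask how much of the bonding change has happened by the top of the climb, bond by bond. Bond orders are Wiberg bond orders in the IAO basis, at B3LYP-D3(BJ)/def2-SVP. The transition state is early in all four members. C8-C7 has made 15% of its change in bond order at the transition state of the hydroxymethyl member, and N6-C1 has made 10% of its change in bond order. C8-C7 and N6-C1 are about equally far along at the transition state of the hydroxymethyl member.

Moving to sulfur on C7, C8-C7 has made 15% of its change in bond order at the transition state of the methylthio member, and N6-C1 has made 11% of its change in bond order. At the transition state of the methylthio member, C8-C7 and N6-C1 are about equally far along.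

With the three fluorines in the group on C7, C8-C7 has made 14% of its change in bond order at the transition state of the trifluoromethyl member, and N6-C1 has made 10% of its change in bond order. C8-C7 and N6-C1 are about equally far along at the transition state of the trifluoromethyl member.

With oxygen on C7, C8-C7 has made 15% of its change in bond order at the transition state of the methoxy member, and N6-C1 has made 9% of its change in bond order.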